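Read as drawn, the step is `CC(=O)[N-:1]/[N+:3](C)=[N:8]/C(F)F.CC(=O)[C:4]#[CH:9]>>CC(=O)[N:1]1[N:3](C)[N:8](C(F)F)[CH:9]=[C:4]1C(C)=O`. The step drawn here, read from left to right, is a 1,3-dipolar cycloaddition of an azimine to an alkyne. In the azimine `CC(=O)[N-:1]/[N+:3](C)=[N:8]/C(F)F` three nitrogen atoms stand in a chain. The terminal atom N1 carries an acetyl group and the formal negative charge. The central atom N3 carries a methyl group and the formal positive charge. The other terminal atom, N8, carries a difluoromethyl group and is joined to N3 by a double bond. Each end of the chain bears one substituent, and neither end bears hydrogen. In the alkyne `[CH:9]#[C:4]C(C)=O` the triple bond joins C4 and C9. C4 carries an acetyl group, which places a carbonyl carbon directly next to this reacting atom, and C9 is the terminal carbon, bearing one hydrogen. An acetyl group therefore stands on one reacting atom of each partner: on N1 of the azimine and on C4 of the alkyne. The labels pair the ends of the two molecules, N8 with C9 and N1 with C4. Two bonds form, N8-C9 and N1-C4, and no bond breaks. N8-N3 drops to a single bond, and C9-C4 drops from a triple to a double bond. At the saddle point the reacting atoms N1, N3, N8, C9 and C4 form a ring of five atoms. The product `CC(=O)[C:4]1=[CH:9][N:8](C(F)F)[N:3](C)[N:1]1C(C)=O` contains a new ring of five atoms, with three nitrogens in a row and two carbons. C9-C4 is its one double bond, the formal charges of the azimine are gone, and the two acetyl groups stand on the neighbouring ring atoms N1 and C4. Geometries from B3LYP-D3(BJ)/def2-SVP; on them electronic energies in the gas phase, barriers from the separated molecules. Between B3LYP-D3(BJ)/def2-SVP and B3LYP-D3(BJ)/def2-TZVP this step's barrier moves by +5.9 kcal/mol: from 3.2 kcal/mol to 9.1 kcal/mol. Over 255 steps of the class, computed alike, that change has a median of +5.2 kcal/mol; its middle eight tenths run from +3.7 kcal/mol to +6.3 kcal/mol: this step lies inside that span. A next step of this class computed alike: its barrier at B3LYP-D3(BJ)/def2-SVP plus the class's median, give or take 1.5 kcal/mol, is what to expect at B3LYP-D3(BJ)/def2-TZVP: it held in eight of ten or more of these steps. This step's own sum, 8.4 kcal/mol, misses its barrier at B3LYP-D3(BJ)/def2-TZVP by 0.7 kcal/mol: within the allowance.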